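The one bond to be broken in `[H]/N=[C:4]1\[C-:8](C)[C:6](C)(C)[NH2+:1]1>>[H]/N=[C:4](\[C:8](C)=[C:6](C)C)[NH2:1]` is C6-N1. C8-C6 rises to a double bond in the same step. In this step, as in every member of its class, a carbon-nitrogen bond breaks and a carbon-carbon single bond becomes a double bond; the members are steps that start from one molecule, all from a public data set and recomputed here. The class takes in which changing bonds share an atom and leaves out all else in a structure; in size the members go up to 10 non-hydrogen atoms. The reactant is a ring of four atoms, C4, C8, C6 and N1, with two formal charges of opposite sign in it. N1 bears two hydrogens and the positive charge and is bonded to C4 and C6. C8 stands between C4 and C6 and bears one methyl group and the negative charge. C6 bears two methyl groups and no hydrogen. Outside the ring, C4 carries a double bond to a nitrogen with one hydrogen on it. The ring opens in the step. The product is an open chain with no formal charge on any atom. What is new in it is the double bond between C8 and C6, with one methyl group on C8 and two on C6, and an amino group at C4, with N1 bonded to C4 alone. Both barriers count from the minimum at the reactant end of the path, at B3LYP-D3(BJ)/def2-SVP in the gas phase, with geometries and harmonic frequencies of that level; in this class one molecule passes through the saddle point. A barrier with zero-point energy is the electronic barrier plus the change in the energy that vibrations retain at absolute zero. This step's barrier is 12.6 kcal/mol in electronic energy and 11.5 kcal/mol with zero-point energy: a correction of -1.1 kcal/mol. Among 74 steps of this class the correction runs from -1.4 kcal/mol to -0.7 kcal/mol in four cases of five, with -1.1 kcal/mol as its median; the step told here lies inside that range. For a further step of the class: its electronic barrier less 1.1 kcal/mol, margin 0.4 kcal/mol: enough in at least four of five counted steps. Checked on this step itself: 11.5 kcal/mol from the rule, 11.5 kcal/mol from the calculation, a distance of 0.0 kcal/mol, inside the margin.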